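On sight of `[H]/N=C(/C)N[CH:1]([OH:5])[CH2:6]C>>[H]/N=C(/C)N[CH:1]=[O:5].C[CH3:6]`, attention goes straight to C1, the carbon that carries the amidine nitrogen, the hydroxyl oxygen O5 and an ethyl group attached through C6. The hydroxyl hydrogen H5 has to end up on C6, so ethane leaves and a formyl group stays on the nitrogen. Read from the drawing, C6-H5 forms, O5-H5 breaks, C1-C6 breaks and C1-O5 rises to a double bond. The reacting atoms C1, O5, H5 and C6 form a ring of four atoms at the transition state.

The forecaster reasoned that a hydrogen shared between oxygen and carbon across such a ring should be costly. It argued that the orbitals would be poorly aligned for the shift. It thought that the carbon-carbon bond to be broken would be strong, with no adjacent unsaturation on the ethyl side to weaken it. It assumed that an ordinary primary ethyl group would neither stabilize negative charge on C6 nor ease the transfer. The forecaster expected some help from the nitrogen lone pair, which should delocalize into the developing carbonyl. It concluded that the cost should lie beneath that of a plain alcohol losing an alkane. The forecaster inferred a figure for the barrier from these opposing effects. For the geometry, the forecaster pictured C1-C6 as stretched yet still interacting at the transition state. It expected O5-H5 to be elongated and H5 not yet to have arrived at C6. Bond breaking and bond making should advance together, and the hydrogen should sit between oxygen and carbon. The forecaster concluded that the transition state would be central.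

In the calculation, the path has a single stage, and the saddle point has a single imaginary frequency of 2327i cm-1. On energies, the level is B3LYP-D3(BJ)/def2-SVP in the gas phase and the energies are given in electronic energy, unless something else is named; a barrier is counted from the minimum at the reactant end of the path. The step as a whole comes with a -5.0 kcal/mol reaction energy in electronic energy between the minima at the two ends of the path at B3LYP-D3(BJ)/def2-SVP in the gas phase. For the climb, the calculation gives a barrier in electronic energy above the minimum at the reactant end of the path at M06-2X/def2-TZVP//B3LYP-D3(BJ)/def2-SVP in the gas phase that comes to 79.7 kcal/mol. Beside it stands a barrier in electronic energy above the minimum at the reactant end of the path at ωB97M-V/def2-TZVP//B3LYP-D3(BJ)/def2-SVP in the gas phase that comes to 79.5 kcal/mol. The third value is a barrier in electronic energy above the minimum at the reactant end of the path at B3LYP-D3(BJ)/def2-SVP in the gas phase that comes to 75.8 kcal/mol. The blind forecast of 70.0 kcal/mol for the barrier in electronic energy above the minimum at the reactant end of the path at B3LYP-D3(BJ)/def2-SVP in the gas phase was 5.8 kcal/mol too low.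

Geometry is the next question. The path opens with O5-H5 measuring 0.97 Å at the reactant end of the path and reaches O5-H5 measuring 1.24 Å at the transition state. The forecast of 1.30 Å for O5-H5 was 0.06 Å too long, which counts as a hit. The bond to the ethyl group starts with C1-C6 measuring 1.53 Å at the reactant end of the path and reaches C1-C6 measuring 2.13 Å at the transition state. The forecast of 2.15 Å for C1-C6 was 0.02 Å too long, which counts as a hit. The new bond to hydrogen shows C6-H5 measuring 1.46 Å and ends with C6-H5 measuring 1.10 Å at the product end of the path. The motion across the saddle point belongs to the hydrogen: of the stretching of the three forming and breaking bonds in the imaginary mode, C6-H5 makes up 57%. For the bond to the ethyl group, of the stretching of the three forming and breaking bonds in the imaginary mode, C1-C6 makes up 0%.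

For the electronic structure, by bond order is meant the Wiberg bond order in the IAO basis, by charge the IAO charge. Among the charges, the calculation sets C6 with a charge of -0.26 e at the reactant end of the path beside C6 with a charge of -0.48 e at the transition state. At the carbinol centre it sets C1 with a charge of 0.21 e at the reactant end of the path beside C1 with a charge of 0.33 e at the transition state. The saddle point carries a C6-H5 bond order of 0.30 and a C1-O5 bond order of 1.18. The bond order of O5-H5 at the transition state, 0.36, and that of C1-C6, 0.37, are about the same. C6-H5 stands at 31% of its change in bond order at the transition state, O5-H5 stands at 59% of its change in bond order, and C1-C6 stands at 62% of its change in bond order. By this measure bond breaking runs ahead of bond making, against the forecast that they would advance together. On average the three forming and breaking bonds stand at 51% of their change in bond order. On the look of the saddle point, the blind forecast that the transition state would be central holds: the saddle point is central.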